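`CC(=O)[C:6](/[CH:2]=[N:5]/C)=[C:8](\C)[CH3:7]`

C6 bears an acetyl group and the imine carbon C2, and a double bond joins it to C8, which carries two methyl groups. One of these methyl groups, C7, stands cis to C2. N5 is double-bonded to C2 and carries a methyl group of its own. The chain C7, C8, C6, C2, N5 therefore links the methyl carbon to the imine nitrogen. The step as drawn runs `CC(=O)[C:6](/[CH:2]=[N:5]/C)=[C:8](\C)[CH3:7]>>CC(=O)/[C:6](=[CH:2]/[NH:5]C)[C:8](C)=[CH2:7]`.

As drawn, from left to right, this step is a [1,5] sigmatropic shift of hydrogen from a methyl group, cis to the imine carbon and facing the lone pair of nitrogen, to the nitrogen of a 1-azadiene, giving a dienamine.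

Reading the two sides against each other, the H7-C7 bond breaks and the H7-N5 bond forms. C7-C8 rises to a double bond and C8-C6 drops to a single bond; C6-C2 rises to a double bond and C2-N5 drops to a single bond. The acetyl group on C6 and the methyl group on N5 stay in place in the drawing, and the product has a methylene end at C7 and a hydrogen on N5.

These structures raise several questions. How high is the barrier to moving H7 between C7 and N5? How far does that figure depend on the level of theory applied to the same geometries? What does a surrounding solvent change? And where does the product lie against the reactant?

Unless the sentence names something else, read every energy as electronic energy at ωB97M-V/def2-TZVP on geometries from B3LYP-D3(BJ)/def2-SVP in the gas phase and every barrier as measured from the reactant at its lowest located minimum. For the passage of H7 from C7 to N5, the calculation finds a 26.0 kcal/mol barrier in electronic energy above the reactant at its lowest located minimum at ωB97M-V/def2-TZVP//B3LYP-D3(BJ)/def2-SVP in the gas phase.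

The structures now stay fixed while the energy evaluation changes. On the geometries optimised at B3LYP-D3(BJ)/def2-SVP, the saddle point's and those of the minima on both sides, the barrier in electronic energy above the reactant at its lowest located minimum in the gas phase comes to 20.6 kcal/mol at B3LYP-D3(BJ)/def2-SVP, 25.0 kcal/mol at B3LYP/6-31G(d), 26.4 kcal/mol at M06-2X/6-31G(d), 21.0 kcal/mol at PBE0-D3(BJ)/def2-TZVP and 26.0 kcal/mol at ωB97M-V/def2-TZVP. The level that supplied the geometries serves as the reference for the shifts. Against that reference, in electronic energy in the gas phase, the change from B3LYP-D3(BJ)/def2-SVP to B3LYP/6-31G(d)//B3LYP-D3(BJ)/def2-SVP raises the barrier, counted from the reactant at its lowest located minimum, by 4.4 kcal/mol. Likewise, in electronic energy in the gas phase, the change from B3LYP-D3(BJ)/def2-SVP to M06-2X/6-31G(d)//B3LYP-D3(BJ)/def2-SVP raises the barrier, counted from the reactant at its lowest located minimum, by 5.8 kcal/mol. For the third comparison, in electronic energy in the gas phase, the change from B3LYP-D3(BJ)/def2-SVP to PBE0-D3(BJ)/def2-TZVP//B3LYP-D3(BJ)/def2-SVP moves the barrier, counted from the reactant at its lowest located minimum, by 0.4 kcal/mol: the two values count as about the same.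

The continuum models come last, two for each solvent. For one solvent, at B3LYP-D3(BJ)/def2-SVP, in electronic energy, a conductor-like polarizable continuum model of acetonitrile in place of the gas phase moves the barrier, counted from the reactant at its lowest located minimum, by 0.3 kcal/mol: the two values count as about the same; at B3LYP-D3(BJ)/def2-SVP, in electronic energy, the SMD (solvation model based on density) continuum model of acetonitrile in place of the gas phase moves the barrier, counted from the reactant at its lowest located minimum, by 0.5 kcal/mol: the two values count as about the same. For the other solvent, at B3LYP-D3(BJ)/def2-SVP, in electronic energy, a conductor-like polarizable continuum model of toluene in place of the gas phase moves the barrier, counted from the reactant at its lowest located minimum, by 0.1 kcal/mol: the two values count as about the same; at B3LYP-D3(BJ)/def2-SVP, in electronic energy, the SMD (solvation model based on density) continuum model of toluene in place of the gas phase moves the barrier, counted from the reactant at its lowest located minimum, by 0.1 kcal/mol: the two values count as about the same.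

What remains is the end point of the path, the dienamine `C=C(C)/C(=C\NC)C(C)=O`. The step shows a -4.7 kcal/mol reaction energy in electronic energy between the minima at the two ends of the path at ωB97M-V/def2-TZVP//B3LYP-D3(BJ)/def2-SVP in the gas phase. The same step shows a -6.4 kcal/mol reaction energy in electronic energy between the minima at the two ends of the path at B3LYP-D3(BJ)/def2-SVP in the gas phase.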